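`C[CH:9]1[C:1](=O)[O:3][CH2:6]1`

Notes to self on the four-membered lactone series. Start with the drawings. Every member is a ring of four atoms: C9, C1, O3 and C6. C1 carries the carbonyl oxygen outside the ring, O3 is the ring oxygen, C6 is a methylene group, and C9 sits between C1 and C6. The methyl member is `CC1COC1=O`, and its reaction with labels is `C[CH:9]1[C:1](=O)[O:3][CH2:6]1>>C[CH:9]=[CH2:6].O=[C:1]=[O:3]`. In all four members C9-C1 breaks and C6-O3 breaks. What was the ring falls apart into an alkene and carbon dioxide, `O=C=O`. The reacting atoms form a ring of four atoms at the transition state.

What differs is the group on C9 alone. It is methyl in `C[CH:9]1[CH2:6][O:3][C:1]1=O`, amino in `N[CH:9]1[CH2:6][O:3][C:1]1=O`, hydrogen in `O=[C:1]1[CH2:9][CH2:6][O:3]1` and hydroxy in `O=[C:1]1[O:3][CH2:6][CH:9]1O`. That group sits directly on a reacting atom, next to the carbonyl carbon C1, and it ends up on the alkene carbon of the product, as in `[CH2:6]=[CH:9]N` or `[CH2:6]=[CH:9]O`. As drawn, two members attach a heteroatom with lone pairs to C9 (amino, hydroxy), and two attach carbon or hydrogen.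

Before any numbers, the guess from the structures. The forecaster reasoned that a group on C9 able to stabilise the growing double bond should bring the barrier down. The hydrogen member was expected to have the highest barrier, since nothing there would help the breaking bonds or the new double bond. The methyl member should come a little below it, the forecaster thought. The forecaster argued that the lone pairs of hydroxy and amino would donate into the developing pi system. Nitrogen was thought to be the better donor, so the amino member was expected to be lowest and the hydroxy member next.

Convention for the energies: the level is ωB97M-V/def2-TZVP//B3LYP-D3(BJ)/def2-SVP in the gas phase and the energies are given in electronic energy, unless something else is named; a barrier is counted from the minimum at the reactant end of the path. On the ranking of the barriers, the blind forecast that the barriers would rise in the order the amino member, the hydroxy member, the methyl member and the hydrogen member does not hold: in rising order of the barrier in electronic energy above the minimum at the reactant end of the path at ωB97M-V/def2-TZVP//B3LYP-D3(BJ)/def2-SVP in the gas phase: the hydroxy member, 42.5 kcal/mol; the hydrogen member, 44.6 kcal/mol, and the methyl member, 44.6 kcal/mol, and the amino member, 45.4 kcal/mol, about the same. The spread comes out as a range of 2.9 kcal/mol between the lowest and the highest value of the barrier in electronic energy above the minimum at the reactant end of the path at ωB97M-V/def2-TZVP//B3LYP-D3(BJ)/def2-SVP in the gas phase in the series.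

Which other quantity changes across the members? Reaction energy to begin with: in rising order of the reaction energy in electronic energy between the minima at the two ends of the path at ωB97M-V/def2-TZVP//B3LYP-D3(BJ)/def2-SVP in the gas phase: the hydroxy member, -19.0 kcal/mol, and the amino member, -18.8 kcal/mol, about the same; the methyl member, -12.5 kcal/mol; the hydrogen member, -11.0 kcal/mol.

Next, how far the bonds have come at the saddle point. For the record, bond orders are Wiberg bond orders in the IAO basis and charges are IAO charges, at B3LYP-D3(BJ)/def2-SVP. As for position on the path, the transition state is central in all four members. For the carbon-carbon bond, in rising order of the share of its change in bond order that C9-C1 has made at the transition state: the hydroxy member, 37%, and the amino member, 40%, about the same; the methyl member, 46%, and the hydrogen member, 47%, about the same. For the carbon-oxygen bond in the methyl member, C6-O3 stands at 72% of its change in bond order at the transition state of the methyl member, and at the transition state of the methyl member, C6-O3 is further along than C9-C1. In the hydroxy case, C6-O3 stands at 72% of its change in bond order at the transition state of the hydroxy member, and at the transition state of the hydroxy member, C9-C1 is less advanced than C6-O3.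

Finally the atom that bears the varied group: in rising order of the charge on C9 at the transition state: the hydrogen member, -0.39 e; the methyl member, -0.22 e; the amino member, -0.11 e; the hydroxy member, -0.01 e.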